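Question: for the step `COC(=O)[N:1]=[N+:9]=[N-:2].C=CCN1C(=O)[CH:4]=[CH:3]C1=O>>C=CCN1C(=O)[C@H:4]2[N:1](C(=O)OC)[N:9]=[N:2][C@H:3]2C1=O`, on one set of structures, what does each level of theory make of the barrier and the reaction energy?

At the saddle point the reacting atoms form a ring of five atoms: N1, N9, N2, C3 and C4. N1, N9 and N2 are the three nitrogens of the azide. N1 carries the methoxycarbonyl group, N9 is the middle atom with the formal positive charge, and N2 is the end atom with the formal negative charge. C3 and C4 are the two carbons of the double bond in the other molecule. Each of them is bonded to a carbonyl carbon of a five-membered ring, and the nitrogen of that ring carries an allyl group. As drawn, from left to right, this step is a 1,3-dipolar cycloaddition of an azide to an alkene.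

Two bonds form: N1-C4 and N2-C3. N1-N9 drops to a single bond, and C4-C3 drops to a single bond. The product holds a new five-membered ring in which N9 and N2 are joined by a double bond, and this ring shares C4-C3 with the ring of the alkene partner.

The saddle point and the minima on both sides were optimised at B3LYP-D3(BJ)/def2-SVP, the geometry's own level. The levels M06-2X/6-311+G(d,p) and PBE0-D3(BJ)/def2-TZVP are single points on those geometries. What does going to each of them do to the barrier? How high is the barrier at each level? What becomes of the reaction energy?

The setting, unless another is named: electronic energy, B3LYP-D3(BJ)/def2-SVP, the gas phase, with a barrier measured from the separated molecules.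

The shifts come before the barriers. Set against B3LYP-D3(BJ)/def2-SVP, M06-2X/6-311+G(d,p)//B3LYP-D3(BJ)/def2-SVP raises the barrier, counted from the separated molecules, by 6.7 kcal/mol; both barriers are in electronic energy in the gas phase. The other single point comes next. Set against B3LYP-D3(BJ)/def2-SVP, PBE0-D3(BJ)/def2-TZVP//B3LYP-D3(BJ)/def2-SVP raises the barrier, counted from the separated molecules, by 5.2 kcal/mol; both barriers are in electronic energy in the gas phase.

Now the barriers themselves, with the geometry's own level at the head of the same order. Level after level on the same structures (the saddle point and the minima on both sides, from B3LYP-D3(BJ)/def2-SVP), the barrier in electronic energy above the separated molecules in the gas phase reads 10.6 kcal/mol at B3LYP-D3(BJ)/def2-SVP, 17.3 kcal/mol at M06-2X/6-311+G(d,p) and 15.8 kcal/mol at PBE0-D3(BJ)/def2-TZVP.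

The two ends of the step remain. Between them the calculation places a reaction energy that comes to -26.2 kcal/mol between the separate, relaxed molecules of the two sides, in electronic energy at B3LYP-D3(BJ)/def2-SVP in the gas phase. Next comes a reaction energy that comes to -27.9 kcal/mol between the separate, relaxed molecules of the two sides, in electronic energy at M06-2X/6-311+G(d,p)//B3LYP-D3(BJ)/def2-SVP in the gas phase. The last entry is a reaction energy that comes to -27.9 kcal/mol between the separate, relaxed molecules of the two sides, in electronic energy at PBE0-D3(BJ)/def2-TZVP//B3LYP-D3(BJ)/def2-SVP in the gas phase.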